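Start from the drawing: `CO[C:3]([CH:5]=[CH2:2])=[CH2:4].C/[N:7]=[CH:6]/C1CC1>>CO[C:3]1=[CH:5][CH2:2][C@@H:6](C2CC2)[N:7](C)[CH2:4]1`. In the left-hand molecule, `CO[C:3]([CH:5]=[CH2:2])=[CH2:4]`, C3 carries the methoxy group and is bonded to the methylene end C4 and to the methine carbon C5, and C5 is double-bonded to the methylene end C2. C3, the carbon with the oxygen on it, is one bond from C4 and two bonds from C2. In the other molecule, `C/[N:7]=[CH:6]/C1CC1`, N7 carries a methyl group, C6 carries the cyclopropyl group and a hydrogen, and these two atoms are joined by a double bond. Now the right-hand side, `CO[C:3]1=[CH:5][CH2:2][C@@H:6](C2CC2)[N:7](C)[CH2:4]1`: two bonds form, C2-C6 and C4-N7. The product has a six-membered ring, with the cyclopropyl group on C6, right beside the ring nitrogen N7, and the methoxy group still on C3. C2-C5, C3-C4 and C6-N7 each drop to a single bond, and C5-C3 rises to a double bond.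

As drawn, from left to right, this step is a hetero-Diels-Alder reaction of a diene with a heterodienophile.

The calculation locates an exo saddle point, where the reacting atoms form a ring of six atoms. This saddle point and the minima on both sides were optimised at B3LYP-D3(BJ)/def2-SVP, and each other level below is a single point on those geometries. Open questions for my later self: how high does the barrier come out at each level, what reaction energy goes with each, and by how much does each barrier differ from the one at the geometry's own level?

The level is B3LYP-D3(BJ)/def2-SVP in the gas phase, the energies are given in electronic energy and a barrier is counted from the separated molecules, unless something else is named.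

The step carries a barrier that comes to 24.1 kcal/mol in electronic energy above the separated molecules at B3LYP-D3(BJ)/def2-SVP in the gas phase. Across the whole step, the calculation arrives at a reaction energy that comes to -31.8 kcal/mol in electronic energy between the separate, relaxed molecules of the two sides at B3LYP-D3(BJ)/def2-SVP in the gas phase.

Next comes a single point that keeps the density functional and changes the basis set. The saddle point now stands at a barrier that comes to 28.6 kcal/mol in electronic energy above the separated molecules at B3LYP-D3(BJ)/def2-TZVP//B3LYP-D3(BJ)/def2-SVP in the gas phase. For the two sides of the step, this single point yields a reaction energy that comes to -23.1 kcal/mol in electronic energy between the separate, relaxed molecules of the two sides at B3LYP-D3(BJ)/def2-TZVP//B3LYP-D3(BJ)/def2-SVP in the gas phase. Now the shift: in electronic energy in the gas phase, the change from B3LYP-D3(BJ)/def2-SVP to B3LYP-D3(BJ)/def2-TZVP//B3LYP-D3(BJ)/def2-SVP raises the barrier, counted from the separated molecules, by 4.5 kcal/mol.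

Last comes a single point that keeps this basis set and changes the density functional. The step here has a barrier that comes to 25.3 kcal/mol in electronic energy above the separated molecules at PBE0-D3(BJ)/def2-TZVP//B3LYP-D3(BJ)/def2-SVP in the gas phase. The two sides of the step come out with a reaction energy that comes to -34.3 kcal/mol in electronic energy between the separate, relaxed molecules of the two sides at PBE0-D3(BJ)/def2-TZVP//B3LYP-D3(BJ)/def2-SVP in the gas phase. And the shift for this one: in electronic energy in the gas phase, the change from B3LYP-D3(BJ)/def2-SVP to PBE0-D3(BJ)/def2-TZVP//B3LYP-D3(BJ)/def2-SVP raises the barrier, counted from the separated molecules, by 1.2 kcal/mol.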